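Let us look at which groups sit around the reacting atoms in `COC(=O)C[C@H:2](C(C)C)[C:9](=O)[N:3]=[N+:6]=[N-:8]>>COC(=O)C[C@H:2](C(C)C)[N:3]=[C:9]=O.[N:6]#[N:8]`. C2 carries a hydrogen, an isopropyl group and a methylene bearing the ester group. C9 is the carbonyl carbon, and it joins C2 to the azide chain of N3, N6 and N8. On the right side, C2 sits on N3, C9 is the centre of the isocyanate, and N6 and N8 have left as a free molecule of dinitrogen. We can list the drawn changes on the board: C2-N3 forms, C2-C9 breaks and N3-N6 breaks.

The step drawn here, read from left to right, is a Curtius rearrangement.

From the structures alone, one would expect a single step in which dinitrogen leaves N3 while C2 migrates from C9 to N3. The forecaster reasoned that a secondary carbon should migrate more readily than a primary one. It expected only a small effect from the ester group one methylene away. It thought the barrier should sit somewhat below that of a simple primary case. The forecaster argued that dinitrogen and the cumulated isocyanate unit should outweigh the lost carbon-carbon bond and the lost acyl azide conjugation. It expected a clearly negative reaction energy.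

Now we need numbers. Energies are given in electronic energy at ωB97M-V/def2-TZVP//B3LYP-D3(BJ)/def2-SVP in the gas phase, unless something else is named, and a barrier is counted from the reactant at its lowest located minimum.

For the saddle point, the calculation gives a 26.9 kcal/mol barrier in electronic energy above the reactant at its lowest located minimum at ωB97M-V/def2-TZVP//B3LYP-D3(BJ)/def2-SVP in the gas phase. The blind forecast of 27.0 kcal/mol for the barrier in electronic energy above the reactant at its lowest located minimum at ωB97M-V/def2-TZVP//B3LYP-D3(BJ)/def2-SVP in the gas phase came out 0.1 kcal/mol too high, which counts as a hit.

Now we walk through the kinds of energy, and zero-point motion is our first stop. Going from electronic energy to electronic energy with zero-point energy at B3LYP-D3(BJ)/def2-SVP in the gas phase lowers the barrier, counted from the reactant at its lowest located minimum, by 2.8 kcal/mol. That leaves a 24.1 kcal/mol barrier in electronic energy with zero-point energy above the reactant at its lowest located minimum at ωB97M-V/def2-TZVP//B3LYP-D3(BJ)/def2-SVP in the gas phase.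

Enthalpy is our next stop. Going from electronic energy to enthalpy at B3LYP-D3(BJ)/def2-SVP in the gas phase lowers the barrier, counted from the reactant at its lowest located minimum, by 2.4 kcal/mol. This brings us to a 24.5 kcal/mol barrier in enthalpy above the reactant at its lowest located minimum at ωB97M-V/def2-TZVP//B3LYP-D3(BJ)/def2-SVP in the gas phase.

The free energy of activation is the gap in Gibbs energy between the saddle point and the reactant, the quantity that sets the rate. Going from electronic energy to free energy (harmonic, 1 atm) at B3LYP-D3(BJ)/def2-SVP in the gas phase lowers the barrier, counted from the reactant at its lowest located minimum, by 3.1 kcal/mol. On the board we write a 23.8 kcal/mol barrier in free energy (harmonic, 1 atm) above the reactant at its lowest located minimum at ωB97M-V/def2-TZVP//B3LYP-D3(BJ)/def2-SVP in the gas phase.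

Now we change the treatment of the low modes, and the calculation reports a 23.8 kcal/mol barrier in free energy (low modes after Grimme, 1 atm) above the reactant at its lowest located minimum at ωB97M-V/def2-TZVP//B3LYP-D3(BJ)/def2-SVP in the gas phase. The standard state comes next, with a 23.8 kcal/mol barrier in free energy (harmonic, 1 M) above the reactant at its lowest located minimum at ωB97M-V/def2-TZVP//B3LYP-D3(BJ)/def2-SVP in the gas phase. Both changes at once give a 23.8 kcal/mol barrier in free energy (low modes after Grimme, 1 M) above the reactant at its lowest located minimum at ωB97M-V/def2-TZVP//B3LYP-D3(BJ)/def2-SVP in the gas phase.

Where do we start counting? Everything so far runs from the reactant at its lowest located minimum. The minimum at the reactant end of the path is a starting point of its own, and from it we find a 25.8 kcal/mol barrier in electronic energy above the minimum at the reactant end of the path at ωB97M-V/def2-TZVP//B3LYP-D3(BJ)/def2-SVP in the gas phase.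

Now to where the step leads. We find a reaction energy of -53.7 kcal/mol in electronic energy between the separate, relaxed molecules of the two sides at ωB97M-V/def2-TZVP//B3LYP-D3(BJ)/def2-SVP in the gas phase. The blind forecast of -42.0 kcal/mol for the reaction energy in electronic energy between the separate, relaxed molecules of the two sides at ωB97M-V/def2-TZVP//B3LYP-D3(BJ)/def2-SVP in the gas phase came out 11.7 kcal/mol too high. The path shows a reaction energy of -54.8 kcal/mol in electronic energy between the minima at the two ends of the path at ωB97M-V/def2-TZVP//B3LYP-D3(BJ)/def2-SVP in the gas phase. We also have a reaction energy of -47.0 kcal/mol in electronic energy between the minima at the two ends of the path at B3LYP-D3(BJ)/def2-SVP in the gas phase.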